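`C[O:9][C:1](=O)C[N:8]=[C:6](C)C`

How far is the barrier of this step corrected, and what margin do I keep for a further step of its class?

Start with the ring of four reacting atoms at the saddle point, C1, O9, C6 and N8, in the reaction `C[O:9][C:1](=O)C[N:8]=[C:6](C)C>>C[O:9][C:6](C)(C)[N:8]1C[C:1]1=O`. The class of this step gathers steps that start from one molecule, drawn from a public data set and recomputed at one level, in each of which, as here, a carbon-nitrogen bond forms, a carbon-oxygen bond forms, a carbon-oxygen bond breaks and a carbon-nitrogen double bond becomes a single bond. Of a structure only the changing bonds, and which of them have an atom in common, decide on membership; 9 non-hydrogen atoms is the largest member's size.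

The reactant is a methyl ester whose carbonyl carbon is C1. Besides its carbonyl oxygen, C1 bears O9, the oxygen that carries the ester's methyl group, and a methylene carbon. That methylene carbon is bonded to N8, the imine nitrogen, and N8 is joined by a double bond to C6, which bears two methyl groups. The reactant as drawn is an open chain, with no charge on any atom. C1-O9 breaks and C6-O9 forms. C1-N8 forms, and C6-N8 drops to a single bond. New in the product is a three-membered ring of N8, the methylene carbon and C1, with C1 now bearing N8 where it bore O9. C6 now bears O9, N8 and the two methyl groups, all by single bonds, and N8 bears three single bonds, to C1, C6 and the methylene carbon.

B3LYP-D3(BJ)/def2-SVP, gas phase, for energies, geometries and harmonic frequencies alike; in this class one molecule passes through the saddle point, and both barriers count from the minimum at the reactant end of the path. A barrier with zero-point energy is the electronic barrier plus the change in the energy that vibrations retain at absolute zero. This step's barrier is 70.7 kcal/mol in electronic energy and 69.0 kcal/mol with zero-point energy: a correction of -1.7 kcal/mol. -2.2 kcal/mol is the median correction over 64 of the class's steps, and -3.2 kcal/mol to -1.3 kcal/mol holds four in five of them; the step told here lies inside that range. A margin of 1.0 kcal/mol around the electronic barrier less 2.2 kcal/mol took in at least four in five of these steps: keep it for a further step. Tried on this step: 70.7 kcal/mol with 2.2 kcal/mol taken off comes to 68.5 kcal/mol; the calculation gives 69.0 kcal/mol: 0.5 kcal/mol off, inside the margin.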